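What does a nitrone with a cyclopropyl group on nitrogen do with a terminal alkene bearing a cyanomethyl group, and how high is the barrier of that step? In `C1CC1[N+:2](=[CH2:3])[O-:9]` N2 carries the cyclopropyl group and the formal positive charge, O9 on N2 carries the formal negative charge, and C3 is a methylene end joined to N2 by a double bond. The chain C3, N2, O9 is the reacting part of this molecule, and its two ends are C3 and O9. In `N#CC[CH:8]=[CH2:6]` the double bond runs between C8 and C6: C8 carries the cyanomethyl group and one hydrogen, and C6 is an unsubstituted methylene end.

The product as drawn is `N#CC[C@@H:8]1[CH2:3][N:2](C2CC2)[O:9][CH2:6]1`. Read atom by atom, it has C3 joined to C8 and O9 joined to C6, and its five-membered ring runs O9, N2, C3, C8, C6. This ring is an isoxazolidine, and its formal charges are gone. The chain of three atoms has thus added across the two carbons of the double bond, which makes the reaction a cycloaddition. Two bonds form in the same step, C3-C8 and O9-C6, while C3-N2 drops to a single bond and C8-C6 drops to a single bond. The pairing of the ends places the substituted carbon C8 on C3 and the unsubstituted carbon C6 on oxygen, so the cyanomethyl group stands on the ring carbon between C3 and C6. C8 is a new stereocentre, drawn with one configuration. At the saddle point the reacting atoms form a ring of five atoms, and the approach is endo.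

No structure was relaxed in a solvent: each number there rests on single points at the gas-phase geometries and is set against the gas phase; energies are electronic, at B3LYP-D3(BJ)/def2-SVP, the barrier counted from the complex of the two partners; 0.5 kcal/mol or less counts as about the same. For this step the calculation finds a barrier of 15.3 kcal/mol in the gas phase. The conductor-like model raises the barrier by 0.6 kcal/mol in acetonitrile and raises it by 0.3 kcal/mol in toluene: the second counts as about the same as in the gas phase. SMD raises the barrier by 0.3 kcal/mol in acetonitrile and raises it by 0.4 kcal/mol in toluene: both count as about the same as in the gas phase. Which of the two continuum models is used, the conductor-like one or SMD, moves the barrier by no more than 0.5 kcal/mol for either solvent. The cyano group and the cyclopropyl ring stand unchanged in the product as drawn. By charge is meant the IAO charge. The labelled atoms are N2, C3 and O9 of the nitrone and C6 and C8 of the alkene; at them C3-C8 and O9-C6 form, C3-N2 and C8-C6 drop to single bonds, and N2-O9 is drawn single on both sides. At the transition state the labelled atoms bear 0.30 e less charge, signs aside, than at the reactant end of the path. In every 100 steps computed alike whose labelled atoms bear over 0.10 e less charge, signs aside, at the transition state, acetonitrile in the conductor-like model lowers the barrier in 31, raises it in 34 and leaves it about the same in 35: this step belongs to the 34 with the higher barrier; in SMD acetonitrile leaves this step's barrier about the same.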